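I start with what is drawn. The reactant is `Nc1c[nH]oc1=O`, with labels `N[c:2]1[cH:3][nH][o:6][c:1]1=[O:5]`. It is a ring of five atoms. C1 carries the outer oxygen O5 and is bonded to the ring oxygen O6. C2 carries an amino group and lies between C1 and C3. C3 carries one hydrogen and is bonded to the ring nitrogen, which carries a hydrogen of its own and is bonded to O6.

Now the product, `N[C:2](=[C:1]=[O:5])[C@H:3]1N[O:6]1`. O6 has moved. C1-O6 breaks. C3-O6 forms. That closes a ring of three atoms out of C3, the nitrogen and O6. What remains of C1 and O5 hangs on C2 as a ketene unit. C1-C2 rises to a double bond. C2-C3 drops to a single bond. The reacting atoms C1, C2, C3 and O6 make a ring of four atoms at the transition state.

What would one expect from this alone? The forecaster reasoned that the delocalised ring is given up for a small ring and a ketene, so that the step should run steeply uphill. It concluded that the transition state should therefore be late. The forecaster argued that the amino group on C2 could feed electrons toward C1 (a mistake, since in the reactant that group donates toward C3), so that letting go of C1-O6 should be the easier part. It expected the closing of C3-O6 to be the costly motion, since O6 would have to swing onto a carbon still largely planar. The forecaster pictured C1-O6 as essentially gone before C3-O6 would begin to shorten. It therefore expected an open, charge-separated region followed by collapse, two stages over a single transition state. For the height it guessed a very demanding thermal rearrangement.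

Now I walk the path. Two conventions before any number. On energies: unless something else is named, an energy here is an electronic energy at B3LYP-D3(BJ)/def2-SVP in the gas phase, and a barrier is counted from the minimum at the reactant end of the path. On bonds: the bond orders are of Wiberg's kind, in the IAO basis.

I stop near the middle and look at O6 between its two carbons. The calculation gives that at 52% of the stretch of the path in which the bonds change the electronic energy at B3LYP-D3(BJ)/def2-SVP in the gas phase is 74.3 kcal/mol above the minimum at the reactant end of the path, with C3-O6 at 1.98 Å (bond order 0.12), C1-O6 at 1.94 Å (0.48).

Where is the top? I note that the transition state comes at 65% of the stretch of the path in which the bonds change. The calculation puts there a barrier of 84.0 kcal/mol in electronic energy above the minimum at the reactant end of the path at B3LYP-D3(BJ)/def2-SVP in the gas phase. A second energy on the same geometry gives a barrier of 82.4 kcal/mol in electronic energy above the minimum at the reactant end of the path at ωB97M-V/def2-TZVP//B3LYP-D3(BJ)/def2-SVP in the gas phase. On the height: the blind forecast of 55.0 kcal/mol for the barrier in electronic energy above the minimum at the reactant end of the path at B3LYP-D3(BJ)/def2-SVP in the gas phase came out 29.0 kcal/mol too low.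

Next I look beyond the top, again at O6 and its two carbon partners. The calculation gives that at 75% of the stretch of the path in which the bonds change the electronic energy at B3LYP-D3(BJ)/def2-SVP in the gas phase is 79.8 kcal/mol above the minimum at the reactant end of the path, with C3-O6 at 1.69 Å (bond order 0.68), C1-O6 at 2.09 Å (0.23).

Which of the two bonds moves when? In the calculation C1-O6 is half changed at 48% of the stretch of the path in which the bonds change, and C3-O6 is half changed at 67% of that stretch. On the sequence: the blind forecast that C1-O6 would change before C3-O6 along the path holds: along the path C1-O6 changes before C3-O6.

How many stages does the path have? On that count, the forecast that the path would run in two stages does not hold: along the path the bonds change in one stage.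

One question is left, the place of the top among the bond changes. There, the forecast that the transition state would be late does not hold: judged by how far the bond changes have come, the transition state is central.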